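The groups on and next to the reacting atoms can be read off the drawing: `C/[N+:7]([CH2-:4])=[CH:3]/[C:9](C)=[O:6].c1cc([C:5]#[CH:10])co1>>C[N:7]1[CH2:4][C:5](c2ccoc2)=[CH:10][C@@H:3]1[C:9](C)=[O:6]`.

The step drawn here, read from left to right, is a 1,3-dipolar cycloaddition of an azomethine ylide to an alkyne.

What sits on the ylide? C3 carries a hydrogen and an acetyl group, whose carbonyl carbon is C9 and whose oxygen is O6. C4 is a methylene end with a formal negative charge. Between them stands N7, with a formal positive charge, a methyl group and a double bond to C3.

What sits on the alkyne? C5 carries a furan ring, attached through a ring carbon. C10 is the terminal carbon and carries a hydrogen.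

Which bonds change? Two bonds form, C3-C10 and C4-C5, the triple bond C5-C10 becomes a double bond, and the double bond C3-N7 becomes a single bond.

What is new in the product? A five-membered ring closes through N7, C4, C5, C10 and C3. C3 is now a stereocentre bearing the acetyl group and a hydrogen, C5 bears the furan ring, and N7 is a neutral ring nitrogen.

Counted from the separated molecules: electronic energies, gas phase, geometries from B3LYP-D3(BJ)/def2-SVP throughout. This step's barrier reads 4.0 kcal/mol at B3LYP-D3(BJ)/def2-SVP and 6.9 kcal/mol at ωB97M-V/def2-TZVP, a move by +2.9 kcal/mol. Of its class 209 steps are computed alike: for them that move has a median of +2.8 kcal/mol, and eight of ten lie between +1.9 kcal/mol and +3.7 kcal/mol: this step lies inside that span. What carries over to a next step computed alike is the barrier at B3LYP-D3(BJ)/def2-SVP plus the class's median, with an allowance of 0.9 kcal/mol, as an estimate of the barrier at ωB97M-V/def2-TZVP: eight of ten or more of the steps counted came within the allowance. With nothing added this step's barriers at B3LYP-D3(BJ)/def2-SVP and at ωB97M-V/def2-TZVP lie 2.9 kcal/mol apart; counting the median in, the sum is 6.8 kcal/mol, the distance 0.1 kcal/mol: within the allowance. This step is not among the 209 steps counted.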